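I start with what is drawn. The reactant is `C[C@@H](CO)[NH:4][CH:9]=O`. N4 carries H4 and is bonded to the formyl carbon C9. C9 carries H9 and a double-bonded oxygen. On its other side N4 holds a stereocentre with a methyl group and a hydroxymethyl group. That side chain appears unchanged in the product `C[C@@H](CO)[N:4]=[C:9]=O`. I leave it alone.

Now the bookkeeping. The second product is `[H][H]`, built from H4 and H9. N4-H4 breaks. C9-H9 breaks. H4-H9 forms. N4-C9 rises to a double bond, and the carbon ends up doubly bonded to both neighbours.

What shape does the saddle point take? H4 sits on N4, H9 sits on C9, and N4 and C9 are neighbours. At the saddle point the reacting atoms N4, H4, H9 and C9 form a ring of four atoms.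

Next I need an energy, and a convention comes with it. Here barriers are counted from the minimum at the reactant end of the path; unless something else is named they are given in electronic energy, in the gas phase, at B3LYP-D3(BJ)/def2-SVP. The saddle point and the minima on both sides were optimised at B3LYP-D3(BJ)/def2-SVP; every other level is a single point on those structures.

How high is the barrier at the geometry's own level? The calculation gives a barrier in electronic energy above the minimum at the reactant end of the path at B3LYP-D3(BJ)/def2-SVP in the gas phase that comes to 84.0 kcal/mol. And where does the far end of the path lie? There I find a reaction energy in electronic energy between the minima at the two ends of the path at B3LYP-D3(BJ)/def2-SVP in the gas phase that comes to 27.7 kcal/mol.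

How far does the number differ from level to level? I take the level without the dispersion term next. It yields a barrier in electronic energy above the minimum at the reactant end of the path at B3LYP/def2-SVP//B3LYP-D3(BJ)/def2-SVP in the gas phase that comes to 84.3 kcal/mol. As a shift, going from B3LYP-D3(BJ)/def2-SVP to B3LYP/def2-SVP//B3LYP-D3(BJ)/def2-SVP, in electronic energy in the gas phase, moves the barrier, counted from the minimum at the reactant end of the path, by 0.3 kcal/mol, which counts as about the same. The reaction energy there is a reaction energy in electronic energy between the minima at the two ends of the path at B3LYP/def2-SVP//B3LYP-D3(BJ)/def2-SVP in the gas phase that comes to 26.6 kcal/mol.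

Now another level, with another basis set. The single points return a barrier in electronic energy above the minimum at the reactant end of the path at M06-2X/def2-TZVP//B3LYP-D3(BJ)/def2-SVP in the gas phase that comes to 86.6 kcal/mol. Against the geometry's own level, going from B3LYP-D3(BJ)/def2-SVP to M06-2X/def2-TZVP//B3LYP-D3(BJ)/def2-SVP, in electronic energy in the gas phase, raises the barrier, counted from the minimum at the reactant end of the path, by 2.5 kcal/mol. With it comes a reaction energy in electronic energy between the minima at the two ends of the path at M06-2X/def2-TZVP//B3LYP-D3(BJ)/def2-SVP in the gas phase that comes to 25.6 kcal/mol.

One level is left. Its single points come out with a barrier in electronic energy above the minimum at the reactant end of the path at ωB97M-V/def2-TZVP//B3LYP-D3(BJ)/def2-SVP in the gas phase that comes to 85.7 kcal/mol. For the two ends of the path I get a reaction energy in electronic energy between the minima at the two ends of the path at ωB97M-V/def2-TZVP//B3LYP-D3(BJ)/def2-SVP in the gas phase that comes to 26.9 kcal/mol. As for the shift, going from B3LYP-D3(BJ)/def2-SVP to ωB97M-V/def2-TZVP//B3LYP-D3(BJ)/def2-SVP, in electronic energy in the gas phase, raises the barrier, counted from the minimum at the reactant end of the path, by 1.6 kcal/mol.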